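Bonds to make and break, read off the labels in `CC(C)[C@@H:5](C(=O)N(C)C)[C:4](=O)[N:7]=[N+:1]=[N-:9]>>CC(C)[C@@H:5](C(=O)N(C)C)[N:7]=[C:4]=O.[N:1]#[N:9]`: C5-N7 forms, C5-C4 breaks, N7-N1 breaks. As drawn, from left to right, this step is a Curtius rearrangement.

Note to self on the reactant: it is one open-chain molecule, an acyl azide. C4 is the carbonyl carbon of the acyl group; it carries its oxygen, and its two other bonds go to C5 and N7. N7 is the end of the azide chain N7, N1, N9, drawn with a double bond from N7 to N1 and another from N1 to N9, with a formal plus on N1 and a formal minus on N9. C5 is a stereocentre. It bears one hydrogen, an isopropyl group, the dimethylamide group through that group's carbonyl carbon, and C4. The isopropyl and dimethylamide groups hold no reacting atom and are drawn unchanged on both sides of the arrow. What shifts is C5 with its three substituents, from C4 over to N7.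

Two molecules stand on the right. One is an isocyanate: C4-N7 rises to a double bond, so C4 now bears N7 and its oxygen, and N7 bears C4 and C5. C5 is still a stereocentre, drawn with N7 in the place that C4 held. The other is molecular nitrogen: N1-N9 rises to a triple bond, and the two formal charges are gone.

Barriers from the reactant at its lowest located minimum, in electronic energy, in the gas phase, on geometries optimised at B3LYP-D3(BJ)/def2-SVP. -7.8 kcal/mol: by so much this step's barrier moves from B3LYP-D3(BJ)/def2-SVP, 37.6 kcal/mol, to ωB97M-V/def2-TZVP, 29.8 kcal/mol. The class's own record, 203 steps computed alike: a median move of -8.0 kcal/mol, eight of ten from -9.1 kcal/mol to -7.2 kcal/mol: this step lies inside that span. In eight of ten or more of these steps the class's median, added to the barrier at B3LYP-D3(BJ)/def2-SVP, gave the barrier at ωB97M-V/def2-TZVP to within 1.1 kcal/mol: on a next step of the class computed alike allow for that much. Held against this step: the sum, 29.6 kcal/mol, lies 0.2 kcal/mol from the barrier at ωB97M-V/def2-TZVP, 29.8 kcal/mol: inside the allowance.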